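What sits on the reacting atoms in `n1nn(cc1CN(C)C[C:1]#[CH:8])Cc1ccccc1.c1(OC)ccc([N:9]=[N+:3]=[N-:7])cc1>>c1cc(ccc1-[n:9]1[n:3][n:7][c:1](CN(Cc2cn(nn2)Cc2ccccc2)C)[cH:8]1)OC`? C8 is the terminal alkyne carbon and bears one hydrogen. C1, its neighbour, bears a methylene group joined to an amine nitrogen. That nitrogen also carries a methyl group and a second methylene group, which leads to a triazole ring with a benzyl group on it. In the anisyl azide, N9 is bonded to the aryl ring, with the methoxy group para to it. N3 is the central azide nitrogen and N7 the terminal one.

Which bonds have to form? C8-N9 and C1-N7 are the two new bonds. The product holds a new five-membered ring beside the triazole ring of the substrate. The reaction is a cycloaddition of an azide to a terminal alkyne that gives the 1,4-triazole.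

How high should the barrier be? The forecaster judged that neither molecule was strongly activated. It expected the main cost to come from bending the azide and the alkyne out of linearity. The forecaster thought that the benzyl group, the triazole ring and the amine might cling to the anisyl ring. It reasoned that this hold on the reactants would raise the barrier.

Which forming bond should be the shorter? The forecaster mistook N7 for the more nucleophilic end, which in an azide is the substituted nitrogen, here N9, and so reasoned that N7 would carry the larger share of bonding. It expected C1-N7 to be the shorter bond. C8-N9 should be the longer one, since the forecaster argued that conjugation of N9 with the ring would resist bonding. The source of both energies and geometries is a neural network potential named OrbMol v2. The potential aims to copy ωB97M-V/def2-TZVPD. Geometries and energies both include a correction from a small network trained on related steps at the potential's target DFT level.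

How long are these bonds at the transition state? The computed structure has lengths of 2.15 Å for C8-N9 and 2.14 Å for C1-N7 at the saddle point. The guess of 2.20 Å for C8-N9 lay 0.05 Å too long. As to the bond at the terminal nitrogen, the guess of 2.04 Å for C1-N7 lay 0.10 Å too short.

How much bonding does that geometry carry? Wiberg bond orders and charges are those of GFN2-xTB. In the calculation, the new bonds appear as C8-N9 with a bond order of 0.24 at the transition state and C1-N7 with a bond order of 0.27. The alkyne contributes C8-C1 with a bond order of 2.57, and the azide contributes N9-N3 with a bond order of 1.42 and N3-N7 with a bond order of 2.09.

What does this saddle point cost, and where does the step finish? The measure is gas-phase electronic energy, from the complex of the two partners. The calculation gives a barrier of 21.6 kcal/mol. The blind forecast of 22.0 kcal/mol for the barrier was 0.4 kcal/mol too high. The step as a whole has a -70.1 kcal/mol reaction energy from the first minimum to the last. One arrangement and conformer of the partners was followed, and a lower one is not ruled out.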